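In `C[N@+:4]1(C#N)[CH-:7][C@H:8]1C(N)=O` a ring of three atoms holds the nitrogen N4 and the carbons C7 and C8. N4 carries a formal positive charge, a methyl group and a cyano group. C7 carries one hydrogen and a formal negative charge. C8 carries one hydrogen and the primary amide group. Plus and minus thus sit on neighbouring ring atoms, and the amide stands on the carbon next to the carbanion.

In the product `C[N:4](C#N)/[CH:7]=[CH:8]\C(N)=O` the ring is gone. N4 is a neutral nitrogen that still holds its methyl and cyano groups and is still joined to C7. The drawn structures show what has to happen. N4-C8 breaks. C7-C8 rises to a double bond, with the nitrogen and the amide group on the same side of it, as the drawing has it. All the reacting atoms belong to the small ring itself, so the transition state contains the same ring of three atoms.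

Several things are open. How long is the breaking bond near the start of the path, and what does the energy amount to there? Where on the path does the transition state lie, and how high is it? How far has the ring opened once the top is passed?

Two conventions are needed ahead of any number. For every energy, what follows is electronic energy at B3LYP-D3(BJ)/def2-SVP in the gas phase wherever nothing else is named, with each barrier counted from the minimum at the reactant end of the path. For the bonds, the bond orders are of Wiberg's kind, in the IAO basis.

The place to look near the reactant end is the link between the ammonium nitrogen and the amide-bearing carbon. In the calculation, 4% into the stretch of the path in which the bonds change, the electronic energy at B3LYP-D3(BJ)/def2-SVP in the gas phase stands at 4.0 kcal/mol above the minimum at the reactant end of the path; N4-C8 is 1.58 Å long (bond order 0.80).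

Where does the top of the path come? According to the computed path, the transition state lies at 45% of the stretch of the path in which the bonds change. How does that compare with the progress of the bonds? Here judged by how far the bond changes have come, the transition state is early.

How high is that top? The path itself shows a barrier of 15.2 kcal/mol in electronic energy above the minimum at the reactant end of the path at B3LYP-D3(BJ)/def2-SVP in the gas phase. A single-point energy on the same geometries yields a barrier of 19.8 kcal/mol in electronic energy above the minimum at the reactant end of the path at ωB97M-V/def2-TZVP//B3LYP-D3(BJ)/def2-SVP in the gas phase.

Does the path hold a resting place between reactant and product? On this the calculation finds that the path has a single stage.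

When is the breaking bond midway through its change? By the bond orders, N4-C8 reaches half of its change at 52% of the stretch of the path in which the bonds change.

What remains is the far side of the top. The thing to watch is again the distance between N4 and C8 and what is left of their bond order, now that the three atoms are opening into a chain. At the point chosen there, 72% into the stretch of the path in which the bonds change, the electronic energy at B3LYP-D3(BJ)/def2-SVP in the gas phase stands at 5.9 kcal/mol above the minimum at the reactant end of the path; N4-C8 is 1.95 Å long (bond order 0.28).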